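`C[Si](C)(C)/[CH:9]=[CH:5]\[O:4][CH2:6][CH:3]=[CH2:8]`

Let us start with the bonds. C9-C8 forms and O4-C6 breaks; those are the two events that turn the allyl vinyl ether `C[Si](C)(C)/[CH:9]=[CH:5]\[O:4][CH2:6][CH:3]=[CH2:8]` into the aldehyde `C[Si](C)(C)[C@H:9]([CH2:8][CH:3]=[CH2:6])[CH:5]=[O:4]`. Around them the drawn multiple bonds shift. C5-O4 rises to a double bond and C6-C3 rises to a double bond. C9-C5 drops to a single bond, and C3-C8 drops to a single bond. The trimethylsilyl group stands on C9 on both sides of the arrow, and C9 ends up as a carbon with four different neighbours.

At the saddle point the reacting atoms O4, C5, C9, C8, C3 and C6 form a ring of six atoms, and the optimised structure has it as a chair.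

Now we need an energy, and with it a convention. For everything we write on the board from here, the level is B3LYP-D3(BJ)/def2-SVP in the gas phase and the energies are given in electronic energy, unless something else is named; a barrier is counted from the reactant at its lowest located minimum. How high is the climb from the ether to that chair? The optimisation's own level gives a 27.6 kcal/mol barrier in electronic energy above the reactant at its lowest located minimum at B3LYP-D3(BJ)/def2-SVP in the gas phase. And where does the aldehyde lie? We get a reaction energy of -16.2 kcal/mol in electronic energy between the separate, relaxed molecules of the two sides at B3LYP-D3(BJ)/def2-SVP in the gas phase.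

The saddle point and the minima on both sides stay as optimised, and every other level is a single point on those geometries. How far does the number on the board depend on the level we name beside it?

We begin with the same basis set and the parent level. The computed value is a 32.9 kcal/mol barrier in electronic energy above the reactant at its lowest located minimum at B3LYP/def2-SVP//B3LYP-D3(BJ)/def2-SVP in the gas phase. As for the shift, set against B3LYP-D3(BJ)/def2-SVP, B3LYP/def2-SVP//B3LYP-D3(BJ)/def2-SVP raises the barrier, counted from the reactant at its lowest located minimum, by 5.3 kcal/mol, both in electronic energy in the gas phase. For the aldehyde this level has a reaction energy of -13.9 kcal/mol in electronic energy between the separate, relaxed molecules of the two sides at B3LYP/def2-SVP//B3LYP-D3(BJ)/def2-SVP in the gas phase.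

Next we put the correction back and change the basis set. That yields a 26.4 kcal/mol barrier in electronic energy above the reactant at its lowest located minimum at B3LYP-D3(BJ)/def2-TZVP//B3LYP-D3(BJ)/def2-SVP in the gas phase, and set against B3LYP-D3(BJ)/def2-SVP, B3LYP-D3(BJ)/def2-TZVP//B3LYP-D3(BJ)/def2-SVP lowers the barrier, counted from the reactant at its lowest located minimum, by 1.2 kcal/mol, both in electronic energy in the gas phase. The other side of the arrow comes with a reaction energy of -16.6 kcal/mol in electronic energy between the separate, relaxed molecules of the two sides at B3LYP-D3(BJ)/def2-TZVP//B3LYP-D3(BJ)/def2-SVP in the gas phase.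

Then a different name altogether. We write down a 32.7 kcal/mol barrier in electronic energy above the reactant at its lowest located minimum at M06-2X/6-31G(d)//B3LYP-D3(BJ)/def2-SVP in the gas phase. Here set against B3LYP-D3(BJ)/def2-SVP, M06-2X/6-31G(d)//B3LYP-D3(BJ)/def2-SVP raises the barrier, counted from the reactant at its lowest located minimum, by 5.1 kcal/mol, both in electronic energy in the gas phase. Beside it stands a reaction energy of -16.2 kcal/mol in electronic energy between the separate, relaxed molecules of the two sides at M06-2X/6-31G(d)//B3LYP-D3(BJ)/def2-SVP in the gas phase.

The remaining pair shares one name and comes in two basis sets. With the one we find a 34.5 kcal/mol barrier in electronic energy above the reactant at its lowest located minimum at ωB97X-D/def2-SVP//B3LYP-D3(BJ)/def2-SVP in the gas phase, and set against B3LYP-D3(BJ)/def2-SVP, ωB97X-D/def2-SVP//B3LYP-D3(BJ)/def2-SVP raises the barrier, counted from the reactant at its lowest located minimum, by 6.9 kcal/mol, both in electronic energy in the gas phase. With the other we have a 33.4 kcal/mol barrier in electronic energy above the reactant at its lowest located minimum at ωB97X-D/def2-TZVP//B3LYP-D3(BJ)/def2-SVP in the gas phase, and set against B3LYP-D3(BJ)/def2-SVP, ωB97X-D/def2-TZVP//B3LYP-D3(BJ)/def2-SVP raises the barrier, counted from the reactant at its lowest located minimum, by 5.8 kcal/mol, both in electronic energy in the gas phase. What do these two say of the aldehyde? We note a reaction energy of -18.1 kcal/mol in electronic energy between the separate, relaxed molecules of the two sides at ωB97X-D/def2-SVP//B3LYP-D3(BJ)/def2-SVP in the gas phase and a reaction energy of -18.2 kcal/mol in electronic energy between the separate, relaxed molecules of the two sides at ωB97X-D/def2-TZVP//B3LYP-D3(BJ)/def2-SVP in the gas phase.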